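`Cl[C:8]#[N+:1][N-:5]c1ccccc1.FC(F)(F)[C:9]#[N:7]`

One group changes and nothing else: the substituent on C9 is trifluoromethyl in one member and oxazol-2-yl in the other. I write the trifluoromethyl reaction down: `Cl[C:8]#[N+:1][N-:5]c1ccccc1.FC(F)(F)[C:9]#[N:7]>>FC(F)(F)[c:9]1[n:5](-c2ccccc2)[n:1][c:8](Cl)[n:7]1`. The oxazol-2-yl member keeps the same partner `ClC#[N+][N-]c1ccccc1` and brings `c1coc([C:9]#[N:7])n1` to it.

Now I read the atoms. C8 carries the chlorine and is triply bonded to N1. N1 is joined to N5, and N5 carries the phenyl ring. C9 is triply bonded to N7. Two bonds form, C8-N7 and N5-C9, and a five-membered ring closes. C8-N1 and N7-C9, both triple as drawn, end up inside that ring.

Where does the change sit? Directly on C9, an atom that gains a bond. N7, the other end of the cyano group, is its neighbour, and N7 gains a bond as well.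

I have my questions. What does the swap do to the barrier? Does N5-C9, the bond at the changed atom, stand at a different point in the two transition states? What about C8-N7, one atom off? How evenly do the two new bonds grow? Where does each reaction end?

Energies come first. For all of them, the level is ωB97M-V/def2-TZVP//B3LYP-D3(BJ)/def2-SVP in the gas phase and the energies are given in electronic energy, unless something else is named; a barrier is counted from the separated molecules. The calculation answers plainly: from the oxazol-2-yl member to the trifluoromethyl member the barrier in electronic energy above the separated molecules at ωB97M-V/def2-TZVP//B3LYP-D3(BJ)/def2-SVP in the gas phase goes down by 2.4 kcal/mol, from 5.6 kcal/mol to 3.2 kcal/mol.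

Next I go to the saddle points. In each one the reacting atoms form a ring of five atoms. For the bonds, bond orders are Wiberg bond orders in the IAO basis, at B3LYP-D3(BJ)/def2-SVP. I place each saddle point on its path: the transition state is early in both members.

I begin at the changed atom, with N5-C9, and I take the mean of the pair along with it. The two members are about the same in the mean share of their change in bond order that the two forming bonds have made and the share of its change in bond order that N5-C9 has made, all at the transition state. I accept that and move on.

Then comes the neighbouring bond, C8-N7. C8-N7 has covered 21% of the way to its product bond order at the transition state of the oxazol-2-yl member, and C8-N7 has covered 16% of the way to its product bond order at the transition state of the trifluoromethyl member.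

Now I hold the two new bonds against each other, starting with the trifluoromethyl structure. C8-N7 and N5-C9 are about equally far along at the transition state of the trifluoromethyl member. How evenly do the bonds change in the pair of members? The synchronicity at the transition state of the trifluoromethyl member, 0.99, is larger than that at the transition state of the oxazol-2-yl member, 0.79.

Where does each path end? Both products are five-membered rings with chlorine on C8 and phenyl on N5. The reaction energy in electronic energy between the separate, relaxed molecules of the two sides at ωB97M-V/def2-TZVP//B3LYP-D3(BJ)/def2-SVP in the gas phase for the oxazol-2-yl member, -91.2 kcal/mol, is higher than that for the trifluoromethyl member, -94.2 kcal/mol.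

I take one last look at the barriers, now with the method that built the geometries. The barrier in electronic energy above the separated molecules at B3LYP-D3(BJ)/def2-SVP in the gas phase for the trifluoromethyl member, -1.1 kcal/mol, is lower than that for the oxazol-2-yl member, 1.8 kcal/mol.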